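The question is which bonds change in the step `O=C1CC[N+:6](=[CH2:2])[N-:8]1.C[C:1]#[C:4]c1ccc(F)cc1>>C[C:1]1=[C:4](c2ccc(F)cc2)[CH2:2][N:6]2CCC(=O)[N:8]21`, and where its computed barrier stands among the steps of its class. As drawn, from left to right, this step is a 1,3-dipolar cycloaddition of an azomethine imine to an alkyne. C2 is a methylene end with two hydrogens, double-bonded to N6, which bears the formal positive charge. N8, next to N6, bears the formal negative charge and has a carbonyl group as its other neighbour. The two nitrogens belong to a five-membered ring in `[CH2:2]=[N+:6]1CCC(=O)[N-:8]1`, closed by two methylene carbons between the carbonyl carbon and N6. In the alkyne `C[C:1]#[C:4]c1ccc(F)cc1`, C1 carries a methyl group and C4 carries a phenyl ring with fluorine opposite its point of attachment. Two bonds form: C2-C4 and N8-C1. C2-N6 drops to a single bond, and C4-C1 drops from a triple to a double bond. The product `C[C:1]1=[C:4](c2ccc(F)cc2)[CH2:2][N:6]2CCC(=O)[N:8]12` has no formal charges. Its new five-membered ring runs through C1, C4, C2, N6 and N8, and shares the bond between the two nitrogens with the ring of `[CH2:2]=[N+:6]1CCC(=O)[N-:8]1`. As drawn, the methylene carbon C2 ends up on the carbon bearing the aryl ring, and N8 ends up on the carbon bearing the methyl group. Every barrier here is an electronic energy at B3LYP-D3(BJ)/def2-SVP; barriers are heights above the separated molecules; no structure was relaxed in a solvent model: each such model acts on the gas-phase geometries as they are. This step's barrier stands at 6.5 kcal/mol in the gas phase and at 12.2 kcal/mol in a conductor-like polarizable continuum model of acetonitrile, and the shift is +5.7 kcal/mol. Looking at all 187 counted steps of this class, the median of the shifts is +3.1 kcal/mol, and +1.7 kcal/mol to +5.7 kcal/mol is the span of eight in ten; this step is one of the counted; it lies at the upper edge of that span. Where a further step of this class comes in, the class's rule gives that step's barrier in the conductor-like model of acetonitrile as the one in the gas phase plus 3.1 kcal/mol, plus or minus 2.6 kcal/mol (so far does the span reach from its median); the margin tells how well the one medium's barrier can stand in for the other's, nothing on the continuum model's accuracy; the margin of this class is larger than half of its median shift (2.6 kcal/mol against 3.1 kcal/mol): in eight of ten counted steps the barrier shifts the same way, by +1.7 kcal/mol at one end and +5.7 kcal/mol at the other. On the present step 6.5 kcal/mol plus 3.1 kcal/mol comes out at 9.6 kcal/mol, while the conductor-like model of acetonitrile gives 12.2 kcal/mol, and that leaves 2.6 kcal/mol, inside the margin; without the 3.1 kcal/mol of the rule the gap is 5.7 kcal/mol.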